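Let us begin with what the drawing gives us, and put the first reaction on the board: `C/[N+:9]([CH2-:8])=[CH:2]/[C:7](C)=O.COC(=O)OC[C:6]#[CH:4]>>COC(=O)OC[C:6]1=[CH:4][C@@H:2]([C:7](C)=O)[N:9](C)[CH2:8]1`. The ylide is `C/[N+:9]([CH2-:8])=[CH:2]/[C:7](C)=O`. An acetyl group sits on C2, a methyl group sits on N9, and C8 is a plain methylene end. Its partner in the first member is `COC(=O)OC[C:6]#[CH:4]`. C4 is the terminal carbon of the triple bond, and C6 carries a methylene that bears the methoxycarbonyloxy group. The second member has `c1cc(C[C:6]#[CH:4])co1`, where the same methylene bears a 3-furyl ring. Two bonds form, C2-C4 and C8-C6. The product `COC(=O)OC[C:6]1=[CH:4][C@@H:2]([C:7](C)=O)[N:9](C)[CH2:8]1` holds a five-membered ring. The one change stands on the methylene next to C6, outside that ring.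

A blind forecaster was asked what this change should do. The forecaster reasoned that the methylene would let the group act mainly inductively on the triple bond. It thought the 3-furyl ring would be close to neutral and would leave the acceptor orbital of the alkyne alone. The forecaster expected the oxygen of the methoxycarbonyloxy group to draw electron density from the triple bond and to lower that orbital. It pictured the carbonate turning toward the cationic nitrogen of the ylide as well, for an electrostatic gain that the furan ring would be unable to match. The forecaster concluded that the methoxycarbonyloxy member should have the lower barrier, and it guessed how wide the gap should be.

Before we read any energy, one convention: unless something else is named, an energy here is an electronic energy at ωB97M-V/def2-TZVP on geometries from B3LYP-D3(BJ)/def2-SVP in the gas phase and a barrier is counted from the separated molecules. The blind forecast that the methoxycarbonyloxy member would have the lower barrier holds: the barrier in electronic energy above the separated molecules at ωB97M-V/def2-TZVP//B3LYP-D3(BJ)/def2-SVP in the gas phase for the 3-furyl member, 5.3 kcal/mol, is higher than that for the methoxycarbonyloxy member, 2.9 kcal/mol. Now the width of the gap. The blind forecast of 1.2 kcal/mol for the gap by which the methoxycarbonyloxy member would lie below the other, both barriers taken in electronic energy above the separated molecules at ωB97M-V/def2-TZVP//B3LYP-D3(BJ)/def2-SVP in the gas phase, came out 1.2 kcal/mol too small, which counts as a hit. Side by side on the board, the barrier in electronic energy above the separated molecules at ωB97M-V/def2-TZVP//B3LYP-D3(BJ)/def2-SVP in the gas phase of the 3-furyl member lies 2.4 kcal/mol above that of the methoxycarbonyloxy member.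

Now we look at each transition state. The charges are IAO charges and the bond orders are of Wiberg's kind, in the IAO basis, at B3LYP-D3(BJ)/def2-SVP. The transition state is early in both members. The change stands next to C6. The bond to ask about now is C8-C6, with C2-C4 beside it. C8-C6 and C2-C4 are about equally far along at the transition state of the methoxycarbonyloxy member. How evenly do the two bonds change across the pair? The synchronicity at the transition state of the methoxycarbonyloxy member, 0.97, is larger than that at the transition state of the 3-furyl member, 0.83. And how far has each member come overall? The two members are about the same in the mean share of their change in bond order that the two forming bonds have made, the charge on C2 and the charge on C8, all at the transition state.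

What of the two carbons of the triple bond? We start with the carbon beside the change. The charge on C6 at the transition state of the methoxycarbonyloxy member, -0.10 e, is more negative than that at the transition state of the 3-furyl member, -0.06 e. At the terminal carbon, the charge on C4 at the transition state of the 3-furyl member, -0.25 e, is more negative than that at the transition state of the methoxycarbonyloxy member, -0.22 e.

Where does the step end? The reaction energy in electronic energy between the separate, relaxed molecules of the two sides at ωB97M-V/def2-TZVP//B3LYP-D3(BJ)/def2-SVP in the gas phase for the 3-furyl member, -72.7 kcal/mol, is higher than that for the methoxycarbonyloxy member, -74.0 kcal/mol. We finish on the board with a second pair of barriers, where the barrier in electronic energy above the separated molecules at B3LYP-D3(BJ)/def2-SVP in the gas phase for the methoxycarbonyloxy member, -1.2 kcal/mol, is lower than that for the 3-furyl member, 1.9 kcal/mol.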